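Two bonds have to be made in `[CH:6]#[N+:2][O-:5].C[C:4](C)=[N:1]C(F)(F)F>>C[C:4]1(C)[O:5][N:2]=[CH:6][N:1]1C(F)(F)F`: C6-N1 and O5-C4, and no bond is drawn as broken. The step drawn here, read from left to right, is a 1,3-dipolar cycloaddition of a nitrile oxide to an imine.

The nitrile oxide `[CH:6]#[N+:2][O-:5]` is a chain of three heavy atoms, C6, N2 and O5. C6 carries one hydrogen and has a triple bond to N2. N2 bears the formal positive charge and O5 the formal negative charge. The hydrogen on C6 is the only substituent on this partner.

The imine `C[C:4](C)=[N:1]C(F)(F)F` has its double bond between C4 and N1. C4 carries two methyl groups, so it has no hydrogen, and the two groups on it are alike. N1 carries a trifluoromethyl group, bonded through that group's carbon, and this is its only substituent besides C4.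

In the step, the carbon end of the nitrile oxide, C6, joins the imine nitrogen, N1, and the oxygen end, O5, joins the imine carbon, C4. The pairing as drawn is carbon to nitrogen and oxygen to carbon. C6-N2, a triple bond in the nitrile oxide, is a double bond in the product. N1-C4 drops to a single bond. The product carries no formal charges.

The product `C[C:4]1(C)[O:5][N:2]=[CH:6][N:1]1C(F)(F)F` is a five-membered ring, with its atoms in the sequence C4, O5, N2, C6, N1 and back to C4. C4 keeps both methyl groups, carries no hydrogen, and is bonded to O5 and N1. N1 keeps the trifluoromethyl group and is bonded to C4 and C6. C6 keeps its hydrogen and is bonded to N1 and N2.

Each new bond ends at one atom of the imine double bond. The methyl groups therefore stand on the atom taken up by O5, and the trifluoromethyl group stands on the atom taken up by C6. At the saddle point, the reacting atoms C6, N2, O5, C4 and N1 form a ring of five atoms.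

A bond's progress is the share made of its change in Wiberg bond order from end to end of the path; the energies, electronic, in the gas phase, at B3LYP-D3(BJ)/def2-SVP, count from the complex of the two partners. 16.7 kcal/mol up to the saddle point, -32.2 kcal/mol from end to end of the path. The saddle point has C6-N1 at 2.05 Å (bond order 0.33) and O5-C4 at 2.32 Å (bond order 0.20). There the two forming bonds have come 26% of their way on the mean; in its class, 49 steps computed alike, the median is 24% and eight of ten lie between 20% and 27%: this step lies at the upper edge of that span, within a point of its end. Of these steps the half with a reaction energy of -33.2 kcal/mol or under has its saddle points at a median of 23%, the other half at 25%: in this class the bonds have come less far at the saddle points of the more downhill steps; this step is of the less downhill half. Three classes, computed alike and ordered by their median reaction energies, each with that median and, behind it, the median of how far the bonds have come at its saddle points: 105 steps of the kind a 1,3-dipolar cycloaddition of a carbonyl oxide to an alkene: -52.4 kcal/mol, 21%; this step's own class, 49 steps: -33.2 kcal/mol, 24%; 49 steps of the kind a 1,5-shift of a silyl group between the two oxygens of a silyl enol ether of a 1,3-dicarbonyl compound: +0.7 kcal/mol, 50%. Within 4 points of the median of this step's class: there lie eight of ten or more of its steps, and so much a next step of the class has to allow for; less far the more downhill that next step is.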